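Start with the groups in `C[N:3]=[C:5]=O.C[CH2:1][N:6]=O>>C[N:3]([C:5](=O)[CH2:1]C)[N:6]=O`: a methyl group sits on N3, C5 carries a doubly bonded oxygen, C1 is a methylene carbon with a methyl group on it, and N6 is the nitrogen of a nitroso group. A class here gathers steps in which the same bonds change; in this step a carbon-carbon bond forms, a nitrogen-nitrogen bond forms, a carbon-nitrogen bond breaks and a carbon-nitrogen double bond becomes a single bond; its fellow members are steps that start from two molecules, from a public data set, recomputed here. The class takes in which changing bonds share an atom and leaves out all else in a structure; in size the members go up to 10 non-hydrogen atoms.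

What are the two molecules? On the left you have methyl isocyanate, `C[N:3]=[C:5]=O`, with N3 doubly bonded to C5 and C5 doubly bonded to oxygen. On the right you have nitrosoethane, `C[CH2:1][N:6]=O`, an ethyl group joined through C1 to N6.

Which bonds change between these labelled atoms? C1-N6 breaks, so the ethyl group parts from the nitroso nitrogen. C1-C5 forms, and that puts the ethyl group on the central carbon of the isocyanate. N6-N3 forms, which joins the nitroso nitrogen to the isocyanate nitrogen. N3-C5 drops to a single bond. What do the reacting atoms look like at the saddle point? There C1, C5, N3 and N6 form a ring of four atoms.

And what is new in the product, `C[N:3]([C:5](=O)[CH2:1]C)[N:6]=O`? C5 is now an amide carbonyl carbon bearing the ethyl group, and N3 bears the methyl group, C5 and the nitroso group.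

Barriers from the separated molecules, in electronic energy, in the gas phase, on geometries optimised at B3LYP-D3(BJ)/def2-SVP. Between M06-2X/def2-TZVP and ωB97M-V/def2-TZVP this step's barrier moves by -1.8 kcal/mol: from 63.3 kcal/mol to 61.5 kcal/mol. Over 44 steps of the class, computed alike, that change has a median of -1.7 kcal/mol; its middle eight tenths run from -2.5 kcal/mol to -0.9 kcal/mol: this step lies inside that span. Take the barrier at M06-2X/def2-TZVP of a next step computed alike and add the median of its class; the barrier at ωB97M-V/def2-TZVP should lie within 0.8 kcal/mol of that: it held in eight of ten or more of these steps. If nothing is added, this step's barrier at M06-2X/def2-TZVP is 1.8 kcal/mol off the one at ωB97M-V/def2-TZVP; adding the median gives 61.6 kcal/mol and leaves 0.1 kcal/mol: within the allowance. This step is one of the 44 steps counted.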